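I start at the reactant end of the path, with every bond still as drawn. I write the whole step down: `C/[N+:5]([CH2-:6])=[CH:7]\C.c1coc(C[C:2]#[CH:4])n1>>C[N:5]1[CH2:6][C:2](Cc2ncco2)=[CH:4][C@@H:7]1C`. I take the left side apart. One partner is `C/[N+:5]([CH2-:6])=[CH:7]\C`. N5 carries the positive charge and a methyl group. C6 is a methylene end with the negative charge, bonded to N5. C7 is double-bonded to N5 and bears a methyl group and one hydrogen. The other partner is `c1coc(C[C:2]#[CH:4])n1`. C2 and C4 are the two alkyne carbons. C4 carries the terminal hydrogen. C2 carries a methylene link to the oxazole ring.

The step drawn here, read from left to right, is a 1,3-dipolar cycloaddition of an azomethine ylide to an alkyne.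

I now read the right side. C7-C4 forms. C6-C2 forms. C7-N5 drops to a single bond. C4-C2 drops to a double bond. The product ring has five atoms: N5, C6, C2, C4 and C7. N5 is neutral there and keeps its methyl group. C2 keeps its link to the oxazole ring. C7 keeps its methyl group and its hydrogen. That is the bookkeeping done. Now I follow the path, and I need two conventions for that.

Energies come next, and I fix their meaning. What follows is electronic energy at B3LYP-D3(BJ)/def2-SVP in the gas phase, with each barrier counted from the complex of the two partners, wherever nothing else is named. Bonds get a meaning too: the bond orders are of Wiberg's kind, in the IAO basis.

Where does the transition state lie? The transition state is reached at 18% of the stretch of the path in which the bonds change. The atoms to watch are C7 and C4, with C6 and C2. Once 18% of the stretch of the path in which the bonds change lies behind, the electronic energy at B3LYP-D3(BJ)/def2-SVP in the gas phase has come to 1.4 kcal/mol above the complex of the two partners; C7-C4 measures 2.55 Å (bond order 0.17), C6-C2 measures 2.58 Å (0.17).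

How high is the climb? It comes out as a barrier of 1.4 kcal/mol at B3LYP-D3(BJ)/def2-SVP in the gas phase, in electronic energy, above the complex of the two partners. Beside it stands a barrier of 2.0 kcal/mol at ωB97M-V/def2-TZVP//B3LYP-D3(BJ)/def2-SVP in the gas phase, in electronic energy, above the complex of the two partners.

How far have the two forming bonds come at that saddle point? Early or late is judged here by the bond orders: on average the two forming bonds have come 14% of their way at the transition state (early under 40%, late over 60%), which makes it early; the place on the way, in per cent of the stretch, is a second measure. Along the path the bonds change in one stage.

Now I go on to C7-C4 and C6-C2 at the close of the stretch. Once 97% of the stretch of the path in which the bonds change lies behind, the electronic energy at B3LYP-D3(BJ)/def2-SVP in the gas phase has come to 63.0 kcal/mol below the complex of the two partners; C7-C4 measures 1.70 Å (bond order 0.92), C6-C2 measures 1.60 Å (0.95). From the point at 97% of that stretch the energy has 15.0 kcal/mol yet to fall to the minimum at the product end of the path. The calculation gives a reaction energy of -78.0 kcal/mol at B3LYP-D3(BJ)/def2-SVP in the gas phase, in electronic energy, between the minima at the two ends of the path.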